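A carbonyl oxygen and a methoxy group stand on one reacting carbon, and the other reacting carbon is a methyl end: `CO[C:4](C[CH3:6])=[O:5]>>CO[C:4]1([OH:5])C[CH2:6]1`. This step is classed by the bonds that change in it: a carbon-carbon bond forms, a hydrogen-oxygen bond forms, a carbon-hydrogen bond breaks and a carbon-oxygen double bond becomes a single bond; the other members are steps that start from one molecule, taken from two public data sets and computed anew, that share this pattern. Of a structure only the changing bonds, and which of them have an atom in common, decide on membership; 10 non-hydrogen atoms is the largest member's size. The reactant is methyl propanoate, an ester with a chain of three carbons on the acid side. C4 is the carbonyl carbon. It carries O5 as its double-bonded oxygen, the methoxy group as its single-bonded oxygen, and a methylene carbon as its link to the chain. That methylene carbon carries C6, the end of the chain. C6 is a methyl carbon with three hydrogens, and H6 is one of them. O5 bears no hydrogen in the reactant. C4 and C6 are joined through the methylene carbon alone. In this step C6-H6 breaks and O5-H6 forms, which puts H6 on oxygen. C6-C4 forms as a new bond, and C4-O5 drops to a single bond. At the saddle point C4, O5, H6 and C6 make up a ring of four atoms. The product is a methoxycyclopropanol: what is new in it is a three-membered carbon ring, closed by C6-C4, in which C4 bears a hydroxyl group and the methoxy group, and C6 has two hydrogens.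
Both barriers count from the minimum at the reactant end of the path, at B3LYP-D3(BJ)/def2-SVP in the gas phase, with geometries and harmonic frequencies of that level; in this class one molecule passes through the saddle point. The zero-point energy is the vibrational energy left at absolute zero; the saddle point's share less the starting point's is added to the electronic barrier. This step's barrier: 91.3 kcal/mol in electronic energy, 88.2 kcal/mol with zero-point energy; the correction is -3.1 kcal/mol. The class is counted over 96 steps: their median correction is -3.5 kcal/mol, and four in five of them fall between -4.5 kcal/mol and -2.6 kcal/mol; the step told here lies inside that range. An estimate for a further step of the class: its electronic barrier with 3.5 kcal/mol taken off, give or take 1.0 kcal/mol; at least four counted steps in five bear that out. Applied here the rule yields 87.8 kcal/mol, the calculation 88.2 kcal/mol; that leaves 0.4 kcal/mol, which is inside the margin.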